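`COc1cccc([C:3]#[CH:1])c1.C1CO[BH:7]O1`

What sits at the reacting atoms as drawn? C3 carries a benzene ring, and that ring has a methoxy group meta to the alkyne. C1, the second alkyne carbon, is the terminal one and carries a single hydrogen. In the other molecule, B7 carries H7 and two oxygens. Those oxygens belong to a five-membered ring that two methylene carbons complete, with B7 as its fifth member. The reaction as drawn is `COc1cccc([C:3]#[CH:1])c1.C1CO[BH:7]O1>>COc1cccc([C:3](=[CH2:1])[B:7]2OCCO2)c1`.

The step drawn here, read from left to right, is a hydroboration of an alkyne by a free monomeric borane, boron and hydrogen adding to one side over four centres.

Which alkyne carbon receives which atom of the borane? The drawing puts boron on the inner carbon: the C3-B7 bond forms at the carbon that carries the benzene ring. The hydrogen is received at the terminal carbon, where the C1-H7 bond forms.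

Which bonds are lost? Two bonds form in this step and one breaks. The one that breaks is B7-H7, the link between the two atoms that the alkyne receives. Both new bonds therefore draw on the atoms of this single broken bond.

What is new in the product? The alkyne has become an alkene, with a double bond between C3 and C1. C3 bears the benzene ring and boron on the same carbon. C1 is a methylene end, bearing the former H7 and its original hydrogen. B7 bears C3 in the place of H7.

Both barriers count from the separated molecules, at B3LYP-D3(BJ)/def2-SVP, with geometries and harmonic frequencies of that level, as ideal gases at 298.15 K and 1 atm each; in this class two molecules meet at the saddle point. To the electronic barrier are added the changes in zero-point energy and thermal enthalpy and the entropy term, which is minus the temperature times the change in entropy. On this step a correction of +12.7 kcal/mol links the electronic barrier, 29.7 kcal/mol, to the barrier in free energy, 42.4 kcal/mol. Taken alone the entropy term amounts to +13.1 kcal/mol; joining two freely moving molecules into one unit at the saddle point trades translation and rotation for vibration.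

The median of the corrections over 126 counted steps of this class is +12.8 kcal/mol; between +11.2 kcal/mol and +14.2 kcal/mol lie four of five; the step told here lies inside that range. The rule to carry over: electronic barrier plus 12.8 kcal/mol gives the barrier in free energy, within 1.6 kcal/mol for at least four in five counted steps. Here: 29.7 kcal/mol plus 12.8 kcal/mol makes 42.5 kcal/mol, against 42.4 kcal/mol computed: 0.1 kcal/mol apart, inside the margin.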